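`c1ccc(/[CH:6]=[CH:9]\[CH2:4][O:3][C:8]#[N:1])cc1>>c1ccc([C@H:6]([N:1]=[C:8]=[O:3])[CH:9]=[CH2:4])cc1`

`CC(C)O/[CH:6]=[CH:9]\[CH2:4][O:3][C:8]#[N:1]>>CC(C)O[C@@H:6]([CH:9]=[CH2:4])[N:1]=[C:8]=[O:3]`

Taken from left to right as drawn, the one reaction is a [3,3]-sigmatropic rearrangement of an allylic cyanate or thiocyanate to an isocyanate or isothiocyanate and so is the other.

The single change between the two structures is the group on C6: a phenyl ring, bound through a ring carbon, in the phenyl member, and an isopropoxy group, bound through its oxygen, in the isopropoxy member. On the left-hand side of each reaction stands an allylic cyanate: the methylene carbon C4 carries O3, O3 carries the cyano carbon C8, C8 is triply bonded to N1, and C4 is joined to C9, which is doubly bonded to C6. On the right-hand side stands an isocyanate: N1 is bound to C6, C8 links N1 and O3 through two double bonds, and C4 is the methylene end of a vinyl group on C6. For both members the new bond is N1-C6, and the bond that is lost is O3-C4. C8-O3 rises to a double bond, C4-C9 rises to a double bond, C9-C6 drops to a single bond, and N1-C8, triple on the left-hand side, is double on the right-hand side. The varied group stands directly on C6, an atom whose bonds change: on the left-hand side on a carbon of the C9-C6 double bond, on the right-hand side on the carbon that carries N1.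

A difference of 1.0 kcal/mol or less is too close to call; above that, the lower reaction energy is the more negative or less positive one; neither kind of energy has structures of its own: structures and harmonic frequencies are those of B3LYP-D3(BJ)/def2-SVP; a reaction energy is, for both members, the difference between the reactant and the product, each at its lowest located minimum, left-hand side subtracted from right-hand side; the reaction energies compared come from the single level B3LYP-D3(BJ)/def2-SVP, for the gas phase; free energy is meant at 298.15 K, with each molecule as an ideal gas at 1 atm.

Taken in electronic energy, the reaction energy is -27.6 kcal/mol in the phenyl member's case and -25.0 kcal/mol in the isopropoxy member's: a difference of 2.6 kcal/mol, and the phenyl member lies lower.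

The phenyl member has a reaction energy of -28.9 kcal/mol in free energy, the isopropoxy member one of -25.6 kcal/mol: the phenyl member is lower in reaction energy by 3.3 kcal/mol.

The isopropoxy member's reaction energy less the phenyl member's equals the energy of an exchange on paper, in which the isopropoxy member's reaction runs forwards and the phenyl member's backwards.

Between electronic energy and free energy the shifts in reaction energy are -1.3 kcal/mol for the phenyl member, -0.6 kcal/mol for the isopropoxy member; the difference reads +2.6 kcal/mol in electronic energy and +3.3 kcal/mol in free energy and so changes by 0.7 kcal/mol.

From 147 reactions of this class 205 pairs were formed and counted: 0.7 kcal/mol is the median size of a difference's change, 0.6 kcal/mol that of a reaction energy's shift; in eight pairs out of ten the change is 1.3 kcal/mol or less; a lower member is named in electronic energy in 151 pairs; in free energy that member stays lower in 121, gives way in none, and the call is too close in 30; that count includes this pair.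

For a pair of the class that was not counted, no correction is applied: the difference in electronic energy is taken over in free energy, and eight times out of ten that misses by 1.3 kcal/mol or less; of the 151 ranked pairs the ranking survives in 121; in this class one reaction energy alone shifts no more than a difference changes: 0.6 kcal/mol against 0.7 kcal/mol in the median; what is measured is the change of the kind of energy, not the error of the harmonic treatment.

Carried over unchanged, this pair's difference would be off by 0.7 kcal/mol, within the 1.3 kcal/mol allowed; the ranking is the same both times: the phenyl member lies lower in electronic energy and in free energy.

How often such an estimate holds was counted on some computed cases of the class; for further cases it may hold less often.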